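Look at what hangs on the reacting atoms in `COC/[CH:3]=[CH:6]/[CH:4]=[CH2:5].FC(F)C[CH:8]=[O:7]>>COC[C@H:3]1[CH:6]=[CH:4][CH2:5][O:7][C@H:8]1CC(F)F`. C3 carries a methoxymethyl group, and C5 at the other end of the diene is a bare methylene end. C8 is the aldehyde carbon and carries a difluoroethyl group, while O7 is the carbonyl oxygen. C3-C8 and C5-O7 are the new bonds, and they close a ring of six atoms. C6-C4 gains double-bond character, while C3-C6, C4-C5 and C8-O7 each drop to a single bond.

As drawn, from left to right, this step is a hetero-Diels-Alder reaction of a diene with a heterodienophile.

The forecaster reasoned that an aldehyde with no helper would be a poor partner for a simple diene. The forecaster thought the difluoromethyl group would lower the aldehyde's empty orbital somewhat. The methoxymethyl group should raise the diene's filled orbital only slightly. For the whole step, the forecaster reasoned that two new single bonds would pay for the lost carbon-carbon and carbon-oxygen pi bonds. The forecaster argued that the strong carbon-oxygen pi bond would leave a smaller gain than an all-carbon case.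

For the height of the climb, the level is ωB97M-V/def2-TZVP//B3LYP-D3(BJ)/def2-SVP in the gas phase, the energies are given in electronic energy and a barrier is counted from the separated molecules, unless something else is named. In the calculation the step has a 22.7 kcal/mol barrier in electronic energy above the separated molecules at ωB97M-V/def2-TZVP//B3LYP-D3(BJ)/def2-SVP in the gas phase. As to that climb, the blind forecast of 28.0 kcal/mol for the barrier in electronic energy above the separated molecules at ωB97M-V/def2-TZVP//B3LYP-D3(BJ)/def2-SVP in the gas phase lies 5.3 kcal/mol over the calculated value.

The same saddle point can be quoted in other kinds of energy. Next comes a 25.1 kcal/mol barrier in electronic energy with zero-point energy above the separated molecules at ωB97M-V/def2-TZVP//B3LYP-D3(BJ)/def2-SVP in the gas phase. After that stands a 24.1 kcal/mol barrier in enthalpy above the separated molecules at ωB97M-V/def2-TZVP//B3LYP-D3(BJ)/def2-SVP in the gas phase.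

The free energy of activation is the enthalpy of activation minus the temperature times the entropy of activation.

On that footing the calculation arrives at a 38.9 kcal/mol barrier in free energy (harmonic, 1 atm) above the separated molecules at ωB97M-V/def2-TZVP//B3LYP-D3(BJ)/def2-SVP in the gas phase. The treatment of the low modes brings in a 39.6 kcal/mol barrier in free energy (low modes after Grimme, 1 atm) above the separated molecules at ωB97M-V/def2-TZVP//B3LYP-D3(BJ)/def2-SVP in the gas phase. The standard state then gives a 37.0 kcal/mol barrier in free energy (harmonic, 1 M) above the separated molecules at ωB97M-V/def2-TZVP//B3LYP-D3(BJ)/def2-SVP in the gas phase, and its partner is a 37.7 kcal/mol barrier in free energy (low modes after Grimme, 1 M) above the separated molecules at ωB97M-V/def2-TZVP//B3LYP-D3(BJ)/def2-SVP in the gas phase.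

So far every count began at the separated molecules. The two partners can also start from the complex they form, the minimum at the reactant end of the path. From there the climb comes out as a 26.0 kcal/mol barrier in electronic energy above the complex of the two partners at ωB97M-V/def2-TZVP//B3LYP-D3(BJ)/def2-SVP in the gas phase. The same starting point carries a 29.7 kcal/mol barrier in free energy (harmonic, 1 M) above the complex of the two partners at ωB97M-V/def2-TZVP//B3LYP-D3(BJ)/def2-SVP in the gas phase.

Now the gap between the two zeros. Counted from the complex of the two partners the barrier in electronic energy at B3LYP-D3(BJ)/def2-SVP in the gas phase is 6.4 kcal/mol higher than counted from the separated molecules. The depth of the complex is no sharp number here: in a double-zeta basis close partners borrow each other's basis functions, and that lowers both the complex and the transition state by a few kcal/mol against the separated molecules.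

Where does the step lead? The step has a reaction energy that comes to -27.2 kcal/mol in electronic energy between the separate, relaxed molecules of the two sides at ωB97M-V/def2-TZVP//B3LYP-D3(BJ)/def2-SVP in the gas phase. The blind forecast of -20.0 kcal/mol for the reaction energy in electronic energy between the separate, relaxed molecules of the two sides at ωB97M-V/def2-TZVP//B3LYP-D3(BJ)/def2-SVP in the gas phase lies 7.2 kcal/mol over the calculated value. The path has a reaction energy that comes to -23.9 kcal/mol in electronic energy between the minima at the two ends of the path at ωB97M-V/def2-TZVP//B3LYP-D3(BJ)/def2-SVP in the gas phase. The geometry method has a reaction energy that comes to -20.6 kcal/mol in electronic energy between the minima at the two ends of the path at B3LYP-D3(BJ)/def2-SVP in the gas phase.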